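`FC(F)(F)[C:3]#[N+:5][O-:6].COC(=O)[C:2]1=[CH:8]CCC1=O>>COC(=O)[C@:2]12C(=O)CC[C@H:8]1[C:3](C(F)(F)F)=[N:5][O:6]2`

`FC(F)(F)[C:3]#[N+:5][O-:6].C[C:2]1=[CH:8]CCC1=O>>C[C@@:2]12C(=O)CC[C@@H:8]1[C:3](C(F)(F)F)=[N:5][O:6]2`

Taken from left to right as drawn, each of the two reactions is a 1,3-dipolar cycloaddition of a nitrile oxide to an alkene.

On the left-hand side of both reactions stands the same nitrile oxide, `[O-:6][N+:5]#[C:3]C(F)(F)F`, a chain that runs from C3, the carbon bearing the trifluoromethyl group, through N5 to O6, with a positive formal charge on N5 and a negative one on O6. Its partner is a five-membered ring ketone with a double bond between C2 and C8, in which C2 is joined to the ketone carbon and C8 carries one hydrogen: `COC(=O)[C:2]1=[CH:8]CCC1=O` in the methoxycarbonyl member, `C[C:2]1=[CH:8]CCC1=O` in the methyl member. The right-hand side of each reaction is a single molecule with two five-membered rings that share one bond: `COC(=O)[C@@:2]12[O:6][N:5]=[C:3](C(F)(F)F)[C@@H:8]1CCC2=O` in the methoxycarbonyl member, `C[C@:2]12[O:6][N:5]=[C:3](C(F)(F)F)[C@H:8]1CCC2=O` in the methyl member. It has two bonds that the left-hand side lacks, C3-C8 and O6-C2, and these close a ring through C2, C8, C3, N5 and O6. C8-C2 drops to a single bond. C3-N5, a triple bond on the left-hand side, is a double bond on the right-hand side, and the formal charges on N5 and O6 are gone. The one group that is changed is the group on C2: a methoxycarbonyl group in the methoxycarbonyl member, a methyl group in the methyl member. On each side it stands on an atom whose bonds change: on the left-hand side a double-bond carbon of the ring, on the right-hand side a ring-fusion carbon that also carries O6.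

Gas phase and electronic energy are common to the four reaction energies; the four numbers rest on the structures optimised at B3LYP-D3(BJ)/def2-SVP; a reaction energy is, for both members, the difference between the separate, relaxed molecules of the two sides, left-hand side subtracted from right-hand side; reaction energies are ranked with their signs, the more negative being the lower, and not ranked at 1.0 kcal/mol or less apart.

At B3LYP/def2-SVP, -33.2 kcal/mol is computed as the reaction energy of the methoxycarbonyl member, -35.6 kcal/mol as that of the methyl member, so that the methyl member lies 2.4 kcal/mol lower.

The reaction energies at B3LYP-D3(BJ)/def2-SVP are -41.3 kcal/mol (the methoxycarbonyl member) and -43.5 kcal/mol (the methyl member); the two differ by 2.2 kcal/mol, with the methyl member the lower.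

The difference, the methyl member's reaction energy less the methoxycarbonyl member's, is itself a reaction energy: that of a formal exchange, the methyl member's reaction run forwards and the methoxycarbonyl member's run backwards.

Between B3LYP/def2-SVP and B3LYP-D3(BJ)/def2-SVP the shifts in reaction energy are -8.1 kcal/mol for the methoxycarbonyl member, -7.9 kcal/mol for the methyl member; the difference between the two changes by 0.2 kcal/mol, from -2.4 kcal/mol to -2.2 kcal/mol.

For 935 counted pairs from 1,017 reactions of the class, one reaction energy shifts by 7.4 kcal/mol and a pair's difference by 0.6 kcal/mol (median sizes); in eight pairs out of ten the difference changes by 1.2 kcal/mol at most; a lower member can be named at B3LYP/def2-SVP in 645 pairs: at B3LYP-D3(BJ)/def2-SVP the same member is lower in 575, the other in 8, and the call is too close in 62; this pair is one of the pairs counted for the class.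

If a further pair from the class is to be judged, the difference at B3LYP/def2-SVP is kept as the estimate at B3LYP-D3(BJ)/def2-SVP, with 1.2 kcal/mol either way covering eight cases out of ten; the ranking is kept in 575 of 645 ranked pairs; single reaction energies are shifted at least twice as much, 7.4 kcal/mol against 0.6 kcal/mol in the median; the accuracy of either level is not what these counts test.

This pair: a change of 0.2 kcal/mol in the difference, within the 1.2 kcal/mol that covers eight pairs in ten; at B3LYP/def2-SVP as at B3LYP-D3(BJ)/def2-SVP, the lower reaction energy belongs to the methyl member.

How often such an estimate holds was counted on some computed cases of the class; for further cases it may hold less often.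

On the same geometries the more reliable ωB97M-V/def2-TZVP gives reaction energies of -48.7 kcal/mol for the methoxycarbonyl member and -50.5 kcal/mol for the methyl member.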